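Notes to self: one change, two alkenes. The common partner is `CC(C)/[CH:9]=[S+:1]/[O-:6]`, with an isopropyl group on C9 and S1 bonded to both C9 and O6. The alkene is either `CN(C)C(=O)[CH:7]=[CH2:3]` or `Fc1cccc([CH:7]=[CH2:3])c1`. Both have a bare methylene end, C3, and C7 carries a dimethylcarbamoyl group in the one and a 3-fluorophenyl group in the other. The whole reaction for the amide case is `CC(C)/[CH:9]=[S+:1]/[O-:6].CN(C)C(=O)[CH:7]=[CH2:3]>>CC(C)[C@H:9]1[S:1][O:6][C@H:7](C(=O)N(C)C)[CH2:3]1`. C9-C3 and O6-C7 form in the same step, C9-S1 and C3-C7 drop to single bonds, and the product ring holds five atoms: C9, C3, C7, O6 and S1. The varied group sits directly on C7, an atom that gains a bond.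

The forecaster expected the dimethylcarbamoyl member to come out with the lower barrier. The forecaster reasoned that a carbonyl attached directly to the alkene should lower its acceptor orbital more effectively than an aryl ring would. It reasoned that the sulfur-based occupied orbital of the dipole should pair better with the more electron-poor partner. The forecaster also expected nitrogen donation to temper that acceptor strength and conjugation in the fluoroaryl ring to compensate in part, which should keep the gap small.

The level is ωB97M-V/def2-TZVP//B3LYP-D3(BJ)/def2-SVP in the gas phase and the energies are given in electronic energy, unless something else is named; a barrier is counted from the separated molecules. The members are compared by their exo transition states, and the endo ones are left out. The blind forecast that the dimethylcarbamoyl member would have the lower barrier holds: the barrier in electronic energy above the separated molecules at ωB97M-V/def2-TZVP//B3LYP-D3(BJ)/def2-SVP in the gas phase for the dimethylcarbamoyl member, 13.4 kcal/mol, is lower than that for the 3-fluorophenyl member, 17.6 kcal/mol. Going from one member to the other, the barrier in electronic energy above the separated molecules at ωB97M-V/def2-TZVP//B3LYP-D3(BJ)/def2-SVP in the gas phase of the 3-fluorophenyl member lies 4.2 kcal/mol above that of the dimethylcarbamoyl member. As to the margin, the blind forecast of 2.0 kcal/mol for the gap by which the dimethylcarbamoyl member would lie below the other, both barriers taken in electronic energy above the separated molecules at ωB97M-V/def2-TZVP//B3LYP-D3(BJ)/def2-SVP in the gas phase, came out 2.2 kcal/mol too small.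

Now the two transition states. Bond orders are Wiberg bond orders in the IAO basis and charges are IAO charges, at B3LYP-D3(BJ)/def2-SVP. The bond that reaches the changed carbon is O6-C7. At the transition state of the 3-fluorophenyl member, O6-C7 is less advanced than C9-C3, and C9-C3 is further along than O6-C7 at the transition state of the dimethylcarbamoyl member. The synchronicity at the transition state of the dimethylcarbamoyl member, 0.74, is larger than that at the transition state of the 3-fluorophenyl member, 0.68. On the substituted carbon itself, the charge on C7 at the transition state of the 3-fluorophenyl member, -0.08 e, is more positive than that at the transition state of the dimethylcarbamoyl member, -0.12 e. The two members are about the same in the mean share of their change in bond order that the two forming bonds have made, the charge on C9, the charge on O6 and the charge on C3, all at the transition state. The transition state is early in both members.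

At the far end of the step, the reaction energy in electronic energy between the separate, relaxed molecules of the two sides at ωB97M-V/def2-TZVP//B3LYP-D3(BJ)/def2-SVP in the gas phase for the 3-fluorophenyl member, -35.7 kcal/mol, is higher than that for the dimethylcarbamoyl member, -38.2 kcal/mol. To close, the barrier in electronic energy above the separated molecules at B3LYP-D3(BJ)/def2-SVP in the gas phase for the 3-fluorophenyl member, 6.1 kcal/mol, is higher than that for the dimethylcarbamoyl member, 1.2 kcal/mol.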